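`C[C:6]#[N+:7][O-:2].O=C[C:4](Cl)=[CH2:3]`

Five atoms carry all the bond changes at the saddle point, and they form the ring there: O2, N7 and C6 from `C[C:6]#[N+:7][O-:2]`, C4 and C3 from `O=C[C:4](Cl)=[CH2:3]`. The whole step is `C[C:6]#[N+:7][O-:2].O=C[C:4](Cl)=[CH2:3]>>C[C:6]1=[N:7][O:2][CH2:3][C@@:4]1(Cl)C=O`. Reading off the drawings: O2 is the negatively charged oxygen end, N7 the positively charged nitrogen, and C6 the carbon that bears the methyl group. On the other molecule, C3 is the methylene end, while C4 holds both the chlorine and the aldehyde group. C6-C4 forms and O2-C3 forms. C6-N7 drops to a double bond, and C4-C3 drops to a single bond. The product `C[C:6]1=[N:7][O:2][CH2:3][C@@:4]1(Cl)C=O` has C4 as a stereocentre with four different neighbours. At the saddle point, the aldehyde carbonyl group is s-trans to the reacting C4-C3 double bond.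

Note to self on the set-up: the saddle point and the minima on both sides were optimised at B3LYP-D3(BJ)/def2-SVP, and every other level is a single point on those geometries.

Questions for these notes. What does going to each of the other levels do to the barrier, and by how much? How high is the barrier at each of them?

Convention before any energy: what follows is electronic energy at B3LYP-D3(BJ)/def2-SVP in the gas phase wherever nothing else is named, with each barrier counted from the separated molecules.

Shifts, taking the levels by name. Leaving the correction term off, going from B3LYP-D3(BJ)/def2-SVP to B3LYP/def2-SVP//B3LYP-D3(BJ)/def2-SVP, in electronic energy in the gas phase, raises the barrier, counted from the separated molecules, by 7.7 kcal/mol. With the other small basis set, going from B3LYP-D3(BJ)/def2-SVP to B3LYP/6-31G(d)//B3LYP-D3(BJ)/def2-SVP, in electronic energy in the gas phase, raises the barrier, counted from the separated molecules, by 5.8 kcal/mol (this shift includes the effect of dropping the dispersion correction). Next family: going from B3LYP-D3(BJ)/def2-SVP to ωB97X-D/def2-SVP//B3LYP-D3(BJ)/def2-SVP, in electronic energy in the gas phase, raises the barrier, counted from the separated molecules, by 4.3 kcal/mol. Then going from B3LYP-D3(BJ)/def2-SVP to ωB97X-D/6-311+G(d,p)//B3LYP-D3(BJ)/def2-SVP, in electronic energy in the gas phase, raises the barrier, counted from the separated molecules, by 4.7 kcal/mol. For the remaining level, going from B3LYP-D3(BJ)/def2-SVP to ωB97M-V/def2-TZVP//B3LYP-D3(BJ)/def2-SVP, in electronic energy in the gas phase, raises the barrier, counted from the separated molecules, by 3.3 kcal/mol.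

Now the barriers themselves, same order. The geometry's own level has a barrier of 6.6 kcal/mol in electronic energy above the separated molecules at B3LYP-D3(BJ)/def2-SVP in the gas phase. The single points begin with a barrier of 14.2 kcal/mol in electronic energy above the separated molecules at B3LYP/def2-SVP//B3LYP-D3(BJ)/def2-SVP in the gas phase. Next comes a barrier of 12.4 kcal/mol in electronic energy above the separated molecules at B3LYP/6-31G(d)//B3LYP-D3(BJ)/def2-SVP in the gas phase. After that I have a barrier of 10.8 kcal/mol in electronic energy above the separated molecules at ωB97X-D/def2-SVP//B3LYP-D3(BJ)/def2-SVP in the gas phase. The calculation then finds a barrier of 11.3 kcal/mol in electronic energy above the separated molecules at ωB97X-D/6-311+G(d,p)//B3LYP-D3(BJ)/def2-SVP in the gas phase. The list closes with a barrier of 9.8 kcal/mol in electronic energy above the separated molecules at ωB97M-V/def2-TZVP//B3LYP-D3(BJ)/def2-SVP in the gas phase.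

Reaction energies, kept apart from the barriers. The geometry's own level yields a -39.3 kcal/mol reaction energy in electronic energy between the separate, relaxed molecules of the two sides at B3LYP-D3(BJ)/def2-SVP in the gas phase. The same order of single points starts with a -32.6 kcal/mol reaction energy in electronic energy between the separate, relaxed molecules of the two sides at B3LYP/def2-SVP//B3LYP-D3(BJ)/def2-SVP in the gas phase. Then there is a -35.7 kcal/mol reaction energy in electronic energy between the separate, relaxed molecules of the two sides at B3LYP/6-31G(d)//B3LYP-D3(BJ)/def2-SVP in the gas phase. Computed next is a -44.2 kcal/mol reaction energy in electronic energy between the separate, relaxed molecules of the two sides at ωB97X-D/def2-SVP//B3LYP-D3(BJ)/def2-SVP in the gas phase. It is followed by a -42.2 kcal/mol reaction energy in electronic energy between the separate, relaxed molecules of the two sides at ωB97X-D/6-311+G(d,p)//B3LYP-D3(BJ)/def2-SVP in the gas phase. At the end stands a -44.8 kcal/mol reaction energy in electronic energy between the separate, relaxed molecules of the two sides at ωB97M-V/def2-TZVP//B3LYP-D3(BJ)/def2-SVP in the gas phase.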